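On seeing `[H]/N=[C:1](/C)[N:5](N)[C:6](=O)[OH:2]` beside `[H]/N=[C:1](\C)[OH:2]` and `N[N:5]=[C:6]=O`, the forecaster pictured a handover of the hydroxyl oxygen from one carbon to the other inside a small ring of reacting atoms. What has to be known before anything can be said about such a step? The drawn structures give the bookkeeping. C1-O2 forms. N5-C1 breaks, and C6-O2 breaks. The reacting atoms C1, N5, C6 and O2 make a ring of four atoms at the transition state.

How high would the climb be? The forecaster reasoned that the groups around the ring would help to a degree. It thought that the carbon receiving the oxygen would accept it readily, and that the neighbouring imine nitrogen could take up developing charge. It reasoned that the lone pair and the amino group on the ring nitrogen would push density toward the heterocumulene and would ease the parting from C1. Against this, the forecaster argued that poor overlap in so small a ring should make the step costly, and that the products would offer no special stabilisation.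

How long would the two breaking bonds be? The forecaster expected both to be stretched to an equal extent beyond ordinary single bonds. Where would the saddle point lie between the two sides? The forecaster judged that it should be central.

The RGD1 data set gives the saddle point and the energies: electronic energies at B3LYP-D3/TZVP in the gas phase, each side as the set optimised it, each molecule on its own. Ours, on the set's geometries, are the bond orders (Wiberg, IAO basis) and the IAO charges, at B3LYP-D3(BJ)/def2-SVP. The set assigned the saddle point to this reaction with a trained classifier, and it reports no path followed from it at a DFT level.

The geometry is the thing to ask about at the start. What separates N5 from C1 at the saddle point? The optimised structure has N5-C1 measuring 2.25 Å at the transition state. On that distance, the forecast of 1.95 Å for N5-C1 came out 0.30 Å too short. And the other breaking bond? The same structure shows C6-O2 measuring 1.57 Å. The forecast of 1.95 Å for C6-O2 came out 0.38 Å too long. The forming contact completes the ring, with C1-O2 measuring 1.80 Å.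

Lengths alone say nothing on how much bonding remains, and the bond orders speak to that: the bond order of C6-O2 at the transition state, 0.66, is larger than that of N5-C1, 0.19. What share of its change has each bond made? For the nitrogen-carbon bond, N5-C1 has made 82% of its change in bond order at the transition state. For the two bonds to oxygen, C6-O2 has made 39% of its change in bond order, and C1-O2 has made 43% of its change in bond order. The bond that is kept on both sides has an N5-C6 bond order of 1.50. What does that amount to for the ring as a whole? In the calculation, on average the three forming and breaking bonds stand at 54% of their change in bond order. As to where the saddle point lies, the blind forecast that the transition state would be central holds: the saddle point is central.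

The energies remain. What does the product side cost? The data set's answer is a 22.8 kcal/mol reaction energy. What would the back reaction have to surmount? The calculation finds a reverse barrier above the separate products that comes to 43.7 kcal/mol. And the forward climb itself? It comes out as a barrier of 66.4 kcal/mol above the reactant. Regarding this height, the blind forecast of 38.0 kcal/mol for the barrier came out 28.4 kcal/mol too low.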